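Question: what happens when the ring `O=[S:5]1(=O)[CH2:2][CH:3]=[CH:4][C@H:7]1c1cccc(Cl)c1` gives up sulfur dioxide to form the diene `C=C/C=C\c1cccc(Cl)c1`, how high is the barrier, and what does the transition state look like?

On sight of the structures the forecaster judged that the ring would shed sulfur dioxide in a single concerted extrusion. No intermediate should form, and both carbon-sulfur bonds should lengthen at once.

The drawing supplies the atoms for that picture. The reactant is a five-membered ring of one sulfur and four carbons, and the sulfur carries two oxygens. Sulfur S5 is joined to the methylene carbon C2 and to C7, while C3 and C4 are doubly bonded. C7 carries one hydrogen and an aryl group with a chlorine in the meta position. C2-S5 and C7-S5 break. C2-C3 rises to a double bond, C4-C7 rises to a double bond, and C3-C4 drops to a single bond.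

The forecaster reasoned that the aryl group on C7 would ease the cleavage of C7-S5 through conjugation with the arene. It expected that bond to be the more advanced of the two, and it expected C2-S5 to trail. Both distances should lie beyond a normal single bond, with C7-S5 the longer one. The forecaster reasoned that the aryl group would have to rotate inward during a disrotatory opening to reach the cis diene. That turn was thought to cost energy, and the forecaster expected it to raise the barrier above that of an unsubstituted ring. The forecaster also reasoned that the separated fragments would lie above the ring in electronic energy, so it expected a late transition state displaced toward the product side.

Now the calculation, with the energetic convention to begin. Barriers are counted from the minimum at the reactant end of the path; unless something else is named they are given in electronic energy, in the gas phase, at ωB97M-V/def2-TZVP//B3LYP-D3(BJ)/def2-SVP.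

How high is the climb? In the calculation, the barrier in electronic energy above the minimum at the reactant end of the path in the gas phase, always with the saddle point and the minima on both sides as optimised at B3LYP-D3(BJ)/def2-SVP, comes to 18.8 kcal/mol at B3LYP-D3(BJ)/def2-SVP, 24.1 kcal/mol at B3LYP-D3(BJ)/def2-TZVP, 27.9 kcal/mol at M06-2X/6-311+G(d,p), 32.0 kcal/mol at PBE0-D3(BJ)/def2-TZVP and 34.1 kcal/mol at ωB97M-V/def2-TZVP. The blind forecast of 37.0 kcal/mol for the barrier in electronic energy above the minimum at the reactant end of the path at ωB97M-V/def2-TZVP//B3LYP-D3(BJ)/def2-SVP in the gas phase was 2.9 kcal/mol too high.

The two ends of the same path are separated by a reaction energy of 13.6 kcal/mol in electronic energy between the minima at the two ends of the path at ωB97M-V/def2-TZVP//B3LYP-D3(BJ)/def2-SVP in the gas phase.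

The surrounding medium comes next, with one polar and one nonpolar continuum. Going from the gas phase to the SMD (solvation model based on density) continuum model of acetonitrile at B3LYP-D3(BJ)/def2-SVP, in electronic energy, raises the barrier, counted from the reactant at its lowest located minimum, by 1.6 kcal/mol. Going from the gas phase to the SMD (solvation model based on density) continuum model of toluene at B3LYP-D3(BJ)/def2-SVP, in electronic energy, moves the barrier, counted from the reactant at its lowest located minimum, by 0.7 kcal/mol, which counts as about the same.

The geometry of the step starts with the ring itself. The path sets out from a C2-S5 distance of 1.84 Å at the reactant end of the path and a C7-S5 distance of 1.89 Å.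

Now the structure at the top of the climb. The optimised saddle point has a single imaginary frequency of 321i cm-1. The bond to the methylene carbon comes out with a C2-S5 distance of 2.24 Å at the transition state. The forecast of 2.25 Å for C2-S5 was 0.01 Å too long, which counts as a hit. The bond to the aryl-bearing carbon comes out with a C7-S5 distance of 2.47 Å. The forecast of 2.55 Å for C7-S5 was 0.08 Å too long, which counts as a hit.

What motion carries the structure across the saddle point? C2-S5 makes up 65% of the stretching of the two breaking bonds in the imaginary mode, and C7-S5 makes up 35% of the stretching of the two breaking bonds in the imaginary mode.

Electrons are the remaining question, and the terms need fixing for them. By bond order is meant the Wiberg bond order in the IAO basis, by charge the IAO charge, at B3LYP-D3(BJ)/def2-SVP. The sulfur goes from 1.89 e on S5 at the reactant end of the path to 1.50 e on S5 at the transition state. The methylene carbon goes from -0.44 e on C2 at the reactant end of the path to -0.34 e on C2 at the transition state. The aryl-bearing carbon goes from -0.29 e on C7 at the reactant end of the path to -0.16 e on C7 at the transition state.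

What has become of the bonds of the carbon chain at the saddle point? The chain shows C2-C3 with a bond order of 1.34, C4-C7 with a bond order of 1.35 and C3-C4 with a bond order of 1.52. The two bonds to sulfur stand at C2-S5 with a bond order of 0.39 and C7-S5 with a bond order of 0.26.

How far along the reaction does that place the structure? Along the path the bonds change in one stage. C2-S5 has made 49% of its change in bond order at the transition state, and C7-S5 has made 65% of its change in bond order. The two breaking bonds have made 57% of their change in bond order on average. The blind forecast that the transition state would be late does not hold: this is a central transition state.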